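What can be read off the drawing before any number is asked for? The reactant `C=[C:2]([NH:3]N)[CH:7](N)[C:9]#N` has a terminal methylene group doubly bonded to C2. C2 also carries the hydrazine nitrogen N3 and is joined to C7. C7 bears an amino group and the cyano group, whose carbon is C9. The products are `C=[C:2]=[CH:7]N` and `N#[C:9][NH:3]N`. To get there, N3-C9 forms, C7-C9 breaks and N3-C2 breaks. The link C7-C2 rises to a double bond. The reacting atoms N3, C2, C7 and C9 make a ring of four atoms at the transition state.

What would one expect from this alone? The forecaster reasoned that a tight four-centre arrangement aligns the breaking and forming bonds poorly, so the barrier should lie above that of ordinary fragmentations. It thought that the lone pair on N3 would attack C9 as a nucleophile. The forecaster expected this attack to come before any lengthening of C7-C9, which should begin only once the new bond is largely made. The forecaster pictured the path as an addition phase and then a cleavage phase, two stages through a single transition state. The transition state was expected to sit in the middle, at the crossing between the two phases.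

Before any of this can be tested, two conventions have to be known. On energies, barriers are counted from the minimum at the reactant end of the path; unless something else is named they are given in electronic energy, in the gas phase, at B3LYP-D3(BJ)/def2-SVP. On the electronic quantities, charges are IAO charges and bond orders are Wiberg bond orders in the IAO basis.

Where do the three changing bonds stand at a point in the opening part of the stretch, and what has been paid by then? The nitrogen and the cyano carbon are the pair to look at: at 26% of the stretch of the path in which the bonds change the electronic energy at B3LYP-D3(BJ)/def2-SVP in the gas phase is 42.1 kcal/mol above the minimum at the reactant end of the path, with N3-C9 at 1.94 Å (bond order 0.24), C7-C9 at 1.50 Å (0.97), N3-C2 at 1.47 Å (0.98).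

The next thing to know is where the top of the path lies. In the calculation, the transition state comes at 70% of the stretch of the path in which the bonds change. What do the ring atoms look like there? All three distances deserve a look at this point: at 70% of the stretch of the path in which the bonds change the electronic energy at B3LYP-D3(BJ)/def2-SVP in the gas phase is 84.4 kcal/mol above the minimum at the reactant end of the path, with N3-C9 at 1.49 Å (bond order 0.86), C7-C9 at 1.73 Å (0.63), N3-C2 at 2.08 Å (0.39).

How high is that, stated as a barrier? The path's own level yields a barrier of 84.4 kcal/mol in electronic energy above the minimum at the reactant end of the path at B3LYP-D3(BJ)/def2-SVP in the gas phase. A sceptic wants a second opinion on the same geometry, and the single-point energy comes out as a barrier of 90.1 kcal/mol in electronic energy above the minimum at the reactant end of the path at ωB97M-V/def2-TZVP//B3LYP-D3(BJ)/def2-SVP in the gas phase. Concerning the height, the blind forecast of 42.0 kcal/mol for the barrier in electronic energy above the minimum at the reactant end of the path at B3LYP-D3(BJ)/def2-SVP in the gas phase lies 42.4 kcal/mol under the calculated value.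

Which of the two bonds at C9 is further on at the top? Here N3-C9 is further along than C7-C9 at the transition state. A single point does not give a sequence, and for that the midpoints of change are needed. For the bond from the nitrogen, N3-C9 reaches half of its change at 51% of the stretch of the path in which the bonds change. For the other bond at the cyano carbon, C7-C9 reaches half of its change at 76% of that stretch. The sequence: the blind forecast that N3-C9 would change before C7-C9 along the path holds: along the path N3-C9 changes before C7-C9.

Where on the path does the saddle point belong, judged by the bonds? The forecast that the transition state would be central holds: judged by how far the bond changes have come, the transition state is central.

One question is left: does the path fall into separate parts? As to its shape, the forecast that the path would run in two stages does not hold: along the path the bonds change in one stage.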